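`C[c:7]1[cH:1][n:4][o:3][cH:8]1`

Question: what does the exchange of a methyl group on C7 for an ethynyl group do to the barrier and to the transition state of this ring cleavage?

What stays the same comes first. Both reactants are rings of five atoms, C7, C1, N4, O3 and C8, and in both the ring falls apart in one step into an alkyne and the fragment `[CH:1]#[N+:4][O-:3]`. C7-C1 breaks and C8-O3 breaks. C7 and C8 end up in the alkyne; C1, N4 and O3 end up in the other fragment. The reacting atoms form a ring of five atoms at the transition state of either member. For the methyl member the reaction is `C[c:7]1[cH:1][n:4][o:3][cH:8]1>>C[C:7]#[CH:8].[N+:4]([O-:3])#[CH:1]`, and for the ethynyl member it is `C#C[c:7]1[cH:1][n:4][o:3][cH:8]1>>C#C[C:7]#[CH:8].[N+:4]([O-:3])#[CH:1]`.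

What changes is the group on C7 alone: `C[c:7]1[cH:1][n:4][o:3][cH:8]1` carries the methyl group there, `C#C[c:7]1[cH:1][n:4][o:3][cH:8]1` the ethynyl group. C7 is itself a reacting atom, one end of the bond C7-C1 that breaks, and it is the neighbour of C8. How high is the barrier in each member? How long are the two breaking bonds at the saddle point? Where does the charge sit?

On the energies, the level is ωB97M-V/def2-TZVP//B3LYP-D3(BJ)/def2-SVP in the gas phase and the energies are given in electronic energy, unless something else is named; a barrier is counted from the minimum at the reactant end of the path. For the pair the calculation gives that the barrier in electronic energy above the minimum at the reactant end of the path at ωB97M-V/def2-TZVP//B3LYP-D3(BJ)/def2-SVP in the gas phase of the ethynyl member and that of the methyl member lie 0.7 kcal/mol apart, which counts as about the same. As for the place of the saddle point on the path, the transition state is late in both members.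

The group stands on C7. The bond C7-C1 is the one to ask about at the start. The calculation gives C7-C1 at 2.20 Å at the transition state of the methyl member. For the other member it gives C7-C1 at 2.23 Å at the transition state of the ethynyl member. Then comes the bond at the neighbouring carbon, where the calculation finds that C8-O3 at the transition state of the ethynyl member, 2.22 Å, is shorter than that bond at the transition state of the methyl member, 2.37 Å.

How evenly do the two bonds open? For this question and for the charges, charges are IAO charges and bond orders are Wiberg bond orders in the IAO basis, at B3LYP-D3(BJ)/def2-SVP. The calculation finds that at the transition state of the ethynyl member, C8-O3 and C7-C1 are about equally far along.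

Now the charges, beginning at the carbon that bears the group: the charge on C7 at the transition state of the methyl member, -0.04 e, is more positive than that at the transition state of the ethynyl member, -0.07 e. At its neighbour in the alkyne, the charge on C8 at the transition state of the ethynyl member, -0.13 e, is more positive than that at the transition state of the methyl member, -0.19 e. In the departing fragment, the charge on C1 at the transition state of the ethynyl member, -0.11 e, is more positive than that at the transition state of the methyl member, -0.15 e. At the oxygen end, the charge on O3 at the transition state of the methyl member, -0.30 e, and that at the transition state of the ethynyl member, -0.28 e, are about the same.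

Where does the step end? According to the calculation, the reaction energy in electronic energy between the minima at the two ends of the path at ωB97M-V/def2-TZVP//B3LYP-D3(BJ)/def2-SVP in the gas phase for the methyl member, 79.5 kcal/mol, and that for the ethynyl member, 80.2 kcal/mol, are about the same.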